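`[CH:8]#[CH:1].Fc1ccccc1[S:7][OH:9]>>Fc1ccccc1[S@:7]([CH:1]=[CH2:8])=[O:9]`

`[CH:8]#[CH:1].C1CC([S:7][OH:9])C1>>C1CC([S@:7]([CH:1]=[CH2:8])=[O:9])C1`

The pair shown is made of two reactions of a single class: from left to right as drawn, a syn addition of a sulfenic acid to an alkyne over five centres, giving the vinyl sulfoxide each time.

The single change from the 2-fluorophenyl member to the cyclobutyl member is the group on S7. In the 2-fluorophenyl member that group is a phenyl ring with a fluorine on the ring carbon next to the one bonded to S7. In the cyclobutyl member it is a saturated ring of four carbons, bonded to S7 through one of them.

Left-hand side, both members: two separate molecules. One is the alkyne, with C1 and C8 joined by a triple bond. The other is the sulfenic acid, where S7 carries the group and O9, and O9 carries H9.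

Right-hand side, both members: one molecule, the vinyl sulfoxide. Two bonds are new there, C1-S7 and C8-H9. The O9-H9 bond is gone. C8-C1 is a double bond on this side, and the sulfur-oxygen bond is drawn double.

The group stands directly on S7 on each side, and S7 is an atom whose bonds change. The fluorine of the 2-fluorophenyl member stands further off, out on the ring.

A reaction energy is, for both members, the difference between the separate, relaxed molecules of the two sides, left-hand side subtracted from right-hand side; the same structures, those optimised at B3LYP-D3(BJ)/def2-SVP, are used at both levels; two reaction energies within 1.0 kcal/mol of each other are too close to call; otherwise the more negative one is named as the lower; only the level changes; the reaction energies stay electronic and in the gas phase.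

Taken at B3LYP/def2-SVP, the reaction energy is -21.9 kcal/mol in the 2-fluorophenyl member's case and -24.2 kcal/mol in the cyclobutyl member's; the two differ by 2.3 kcal/mol, with the cyclobutyl member the lower.

For the reaction energy at B3LYP-D3(BJ)/def2-SVP the calculation returns -27.0 kcal/mol for the 2-fluorophenyl member and -29.4 kcal/mol for the cyclobutyl member: a difference of 2.4 kcal/mol, and the cyclobutyl member lies lower.

The cyclobutyl member's reaction energy less the 2-fluorophenyl member's equals the energy of an exchange on paper, in which the cyclobutyl member's reaction runs forwards and the 2-fluorophenyl member's backwards.

Putting B3LYP-D3(BJ)/def2-SVP in place of B3LYP/def2-SVP shifts the 2-fluorophenyl member's reaction energy by -5.1 kcal/mol and the cyclobutyl member's by -5.2 kcal/mol; the difference was -2.3 kcal/mol and becomes -2.4 kcal/mol: a change of 0.1 kcal/mol.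

For 217 pairs from 172 reactions of the class, 0.4 kcal/mol is the median size of a difference's change, 6.9 kcal/mol that of a reaction energy's shift; in eight pairs out of ten the change is 0.9 kcal/mol or less; a lower member is named at B3LYP/def2-SVP in 141 pairs; at B3LYP-D3(BJ)/def2-SVP that member stays lower in 129, gives way in none, and the call is too close in 12; this pair is part of that count.

Looking ahead to the next pair of this class, take the difference at B3LYP-D3(BJ)/def2-SVP to be its value at B3LYP/def2-SVP: within 0.9 kcal/mol of that value eight times out of ten; the lower member stays the lower in 129 of 141 pairs that can be ranked; for a single reaction energy the median shift is 6.9 kcal/mol, two times the difference's 0.4 kcal/mol or more; the accuracy of either level is not what these counts test.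

In this pair the difference changes by 0.1 kcal/mol, within the rule's 0.9 kcal/mol; the cyclobutyl member stays the lower member, at B3LYP/def2-SVP and at B3LYP-D3(BJ)/def2-SVP.

How often such an estimate holds was counted on some computed cases of the class; for further cases it may hold less often.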